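`O=C[c:8]1[cH:4][cH:9]o[cH:2]1.C[N:5]=[O:1]`

Six atoms carry all the change in this step: C9, C4, C8 and C2 of the furan, N5 and O1 of the nitroso compound. At the saddle point they make up a ring of six atoms, and the approach is endo. The furan is `O=C[c:8]1[cH:4][cH:9]o[cH:2]1`, with its aldehyde group on C8. C9 and C2 are the two carbons next to the ring oxygen. The partner is `C[N:5]=[O:1]`, a methyl group on N5 and nothing on O1.

Reading the drawn structures forward, C9-N5 forms and C2-O1 forms. C9-C4 drops to a single bond and C8-C2 drops to a single bond. C4-C8 rises to a double bond, and N5-O1 drops to a single bond. The result is the bicycle `C[N:5]1[C@@H:9]2O[C@@H:2]([C:8](C=O)=[CH:4]2)[O:1]1`, in which the old furan oxygen bridges C9 and C2 and the aldehyde group still stands on C8.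

That is the bookkeeping. What does it cost to get there, and what comes back once the two new bonds are in place? How does the answer read when the energy is taken at another level?

First the convention: unless something else is named, an energy here is an electronic energy at B3LYP-D3(BJ)/def2-SVP in the gas phase, and a barrier is counted from the separated molecules. All structures were optimised at that level, and every other level named below is an energy evaluation on those same structures. For the climb the calculation finds a barrier in electronic energy above the separated molecules at B3LYP-D3(BJ)/def2-SVP in the gas phase that comes to 15.3 kcal/mol. The return on the product side is a reaction energy in electronic energy between the separate, relaxed molecules of the two sides at B3LYP-D3(BJ)/def2-SVP in the gas phase that comes to -3.0 kcal/mol.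

Now the other levels, one by one. The next one yields a barrier in electronic energy above the separated molecules at M06-2X/6-311+G(d,p)//B3LYP-D3(BJ)/def2-SVP in the gas phase that comes to 19.8 kcal/mol. Against the starting value, in electronic energy in the gas phase, the change from B3LYP-D3(BJ)/def2-SVP to M06-2X/6-311+G(d,p)//B3LYP-D3(BJ)/def2-SVP raises the barrier, counted from the separated molecules, by 4.5 kcal/mol. Its product side shows a reaction energy in electronic energy between the separate, relaxed molecules of the two sides at M06-2X/6-311+G(d,p)//B3LYP-D3(BJ)/def2-SVP in the gas phase that comes to -6.3 kcal/mol.

Then comes a barrier in electronic energy above the separated molecules at PBE0-D3(BJ)/def2-TZVP//B3LYP-D3(BJ)/def2-SVP in the gas phase that comes to 14.4 kcal/mol. Here, in electronic energy in the gas phase, the change from B3LYP-D3(BJ)/def2-SVP to PBE0-D3(BJ)/def2-TZVP//B3LYP-D3(BJ)/def2-SVP moves the barrier, counted from the separated molecules, by 0.9 kcal/mol, which counts as about the same. With it goes a reaction energy in electronic energy between the separate, relaxed molecules of the two sides at PBE0-D3(BJ)/def2-TZVP//B3LYP-D3(BJ)/def2-SVP in the gas phase that comes to -6.9 kcal/mol.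

The remaining level has a barrier in electronic energy above the separated molecules at ωB97X-D/6-311+G(d,p)//B3LYP-D3(BJ)/def2-SVP in the gas phase that comes to 20.3 kcal/mol. For the product it has a reaction energy in electronic energy between the separate, relaxed molecules of the two sides at ωB97X-D/6-311+G(d,p)//B3LYP-D3(BJ)/def2-SVP in the gas phase that comes to -3.5 kcal/mol. As for the shift, in electronic energy in the gas phase, the change from B3LYP-D3(BJ)/def2-SVP to ωB97X-D/6-311+G(d,p)//B3LYP-D3(BJ)/def2-SVP raises the barrier, counted from the separated molecules, by 5.0 kcal/mol.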